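`CC(C)[C:2]#[N+:8][O-:9].CO[C:1]#[CH:3]>>CO[c:1]1[c:2](C(C)C)[n:8][o:9][cH:3]1`

`C[Si](C)(C)[C:2]#[N+:8][O-:9].CO[C:1]#[CH:3]>>CO[c:1]1[c:2]([Si](C)(C)C)[n:8][o:9][cH:3]1`

Each of the two reactions drawn here, read from left to right, is a 1,3-dipolar cycloaddition of a nitrile oxide to an alkyne.

In both the isopropyl member and the trimethylsilyl member, the alkyne is methoxyethyne: its triple bond joins C1, which carries the methoxy group, to C3, which carries a hydrogen. The nitrile oxide unit is also common to both: C2 is triple-bonded to N8, which bears a positive formal charge and is bonded to O9, which bears a negative one. Two bonds form in each reaction: C2-C1 joins the nitrile oxide carbon to the methoxy-bearing alkyne carbon, and O9-C3 joins the oxygen to the alkyne carbon bearing the hydrogen. No bond is drawn as breaking; the atom pairs C2-N8 and C1-C3, triple-bonded in the reactants, stay bonded within the product ring. The one change lies on C2, an atom of a forming bond. The isopropyl member has an isopropyl group there, attached through its central carbon; the trimethylsilyl member has a trimethylsilyl group, attached through silicon. Each product is an isoxazole, with a five-membered ring of C1, C2, N8, O9 and C3. The ring carries the methoxy group on C1, the hydrogen on C3 and the varied group on C2, between C1 and N8.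

All barriers here are electronic energies in the gas phase; no lower barrier is named where the two lie within 1.0 kcal/mol; the geometries come from B3LYP-D3(BJ)/def2-SVP for both levels; for either member a barrier is the height above the separated molecules.

For the isopropyl member the barrier at M06-2X/def2-TZVP is 17.7 kcal/mol, for the trimethylsilyl member it is 22.9 kcal/mol; the gap is 5.2 kcal/mol, and the lower barrier is the isopropyl member's.

At ωB97M-V/def2-TZVP the calculation gives 14.6 kcal/mol for the isopropyl member and 19.6 kcal/mol for the trimethylsilyl member; the isopropyl member's is the lower by 5.0 kcal/mol.

The barriers move by -3.1 kcal/mol for the isopropyl member and by -3.3 kcal/mol for the trimethylsilyl member between M06-2X/def2-TZVP and ωB97M-V/def2-TZVP: the gap (the trimethylsilyl member's barrier less the isopropyl member's) goes from +5.2 kcal/mol to +5.0 kcal/mol and so moves by 0.2 kcal/mol.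

For the 101 pairs counted in this class, which 82 reactions make up, 3.0 kcal/mol is the median size of a barrier's move and 0.1 kcal/mol that of a gap's; eight of ten gaps move by 0.5 kcal/mol or less; among the 44 pairs with a called gap at M06-2X/def2-TZVP the order is the same at ωB97M-V/def2-TZVP for 41, the other way round for none and too close to call for 3; the count holds this pair too.

Should a further pair of this class come up, carry the gap over from M06-2X/def2-TZVP to ωB97M-V/def2-TZVP unchanged and allow 0.5 kcal/mol, which covers eight cases of ten; the barriers themselves move at least twice as far: 3.0 kcal/mol in the median against 0.1 kcal/mol; these numbers leave aside how near either level comes to the truth.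

This pair's gap moves by 0.2 kcal/mol, within the 0.5 kcal/mol that eight of ten keep; the isopropyl member has the lower barrier at M06-2X/def2-TZVP and at ωB97M-V/def2-TZVP alike: the order holds.

How often such an estimate holds was counted on some computed cases of the class; for further cases it may hold less often.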